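Bonds to make and break, read from `CO[B:8](OC)[CH2:7][C:3](c1cc(F)cc(F)c1)=[O:2]>>CO[B:8](OC)[O:2][C:3](c1cc(F)cc(F)c1)=[CH2:7]`: B8-O2 forms and B8-C7 breaks. Alongside these, C7-C3 rises to a double bond and C3-O2 drops to a single bond. The step drawn here, read from left to right, is a 1,3-shift of boron from carbon to oxygen in an alpha-boryl ketone.

Start on the left. The reactant, `CO[B:8]([CH2:7][C:3](=[O:2])c1cc(F)cc(F)c1)OC`, is a ketone: C3 carries the carbonyl oxygen O2, an aryl group and the methylene carbon C7. The aryl group is a phenyl ring with two fluorine atoms, both meta to C3. C7 has two hydrogens and is bonded to C3 on one side and to B8 on the other. B8 bears two methoxy groups besides C7, which gives it three bonds as drawn: two to oxygen and one to carbon. Walking along the reacting atoms gives the chain B8, C7, C3, O2, with the boron at one end and the carbonyl oxygen at the other. The step joins those two ends.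

Now the right side. The product, `[CH2:7]=[C:3]([O:2][B:8](OC)OC)c1cc(F)cc(F)c1`, has B8 bonded to O2, and the two methoxy groups are still on the boron. So B8 now has three boron-oxygen bonds and its bond to carbon is gone. O2 links C3 and B8. C3 still holds the aryl group and O2, and it has a double bond to C7. C7 is now a terminal methylene carbon, still with its two hydrogens. The product is a borate ester of an enol.

What stays put: no hydrogen moves, and the methoxy groups, the fluorine atoms and the aryl ring are drawn alike on both sides. Both structures are neutral, with no formal charge anywhere, and the two are isomers.

The groups at the reacting atoms, as drawn, for quick reference: on B8, two methoxy groups; on C3, the difluorophenyl group; on C7, two hydrogens; on O2, nothing beyond its bond to C3 on the left and its bonds to C3 and B8 on the right.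

Energies are electronic, at B3LYP-D3(BJ)/def2-SVP in the gas phase, counted from the minimum at the reactant end of the path; how far a bond has come means the share made of its change in Wiberg bond order between the path's two ends. This step's barrier is 29.6 kcal/mol and its reaction energy -10.0 kcal/mol. The saddle point in numbers: B8-O2 1.59 Å (bond order 0.63) and B8-C7 1.89 Å (bond order 0.50). 53%: so far, on the mean, the two forming and breaking bonds have come at the saddle point; over 32 steps of the class, computed alike, the median is 52%, and the middle eight tenths run from 50% to 54%: this step lies at the upper edge of that span, within a point of its end. Cut in two at their median reaction energy, -14.0 kcal/mol, these steps stand so: the more downhill half has its saddle points at a median of 51%, the other half at 52%: within a point of each other: in this class the two halves do not part; this step is of the less downhill half. Three classes, computed alike and ordered by their median reaction energies, each with that median and, behind it, the median of how far the bonds have come at its saddle points: a 1,3-dipolar cycloaddition of a sulfine (a thiocarbonyl oxide) to an alkyne, 524 steps: -57.1 kcal/mol, 30%; this step's class, 32 steps: -14.0 kcal/mol, 52%; a cheletropic loss of sulfur dioxide from a 3-sulfolene to a diene, 485 steps: +1.0 kcal/mol, 54%. Within 2 points of the median of this step's class: there lie eight of ten or more of its steps, and so much a next step of the class has to allow for. At the more reliable ωB97M-V/def2-TZVP the median reaction energy for the 1,3-dipolar cycloaddition of a sulfine to an alkyne would be about -49 kcal/mol in place of -57.1 kcal/mol. At ωB97M-V/def2-TZVP the median reaction energy for the cheletropic loss of sulfur dioxide from a 3-sulfolene to a diene would be about +14 kcal/mol in place of +1.0 kcal/mol.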